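`O=C1CC[N+:3](=[CH2:5])[N-:1]1.FC(F)(F)c1ccc([C:7]#[CH:4])cc1>>O=C1CC[N:3]2[CH2:5][C:7](c3ccc(C(F)(F)F)cc3)=[CH:4][N:1]12`

`O=C1CC[N+:3](=[CH2:5])[N-:1]1.C[Si](C)(C)[C:7]#[CH:4]>>C[Si](C)(C)[C:7]1=[CH:4][N:1]2C(=O)CC[N:3]2[CH2:5]1`

The two reactions shown share their class: either one, taken from left to right as drawn, is a 1,3-dipolar cycloaddition of an azomethine imine to an alkyne.

The two structures differ at a single place: the group on C7 of the alkyne is a 4-(trifluoromethyl)phenyl ring in the 4-(trifluoromethyl)phenyl member and a trimethylsilyl group in the trimethylsilyl member. The left-hand side of each reaction holds two molecules. One is common to both members, the azomethine imine: a five-membered ring with a carbonyl group, in which N1 carries the formal negative charge and N3 the formal positive charge, and a methylene end, C5, stands doubly bonded to N3. The other is a terminal alkyne, with C4 bearing hydrogen and C7 bearing the varied group. The right-hand side of each reaction is one neutral bicyclic molecule, in which two five-membered rings share a nitrogen-nitrogen bond. Two bonds form, C5-C7 and N1-C4. The C5-N3 double bond drops to a single bond, and the C7-C4 triple bond drops to a double bond. The formal charges on N1 and N3 are gone. On both sides of each reaction the varied group stands directly on C7, one of the atoms whose bonds change. In the 4-(trifluoromethyl)phenyl member a ring carbon joins it to C7, and the trifluoromethyl group stands at the ring position opposite that carbon. In the trimethylsilyl member the silicon atom is bonded to C7.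

For both members the reaction energy is taken between the separate, relaxed molecules of the two sides, right-hand side less left-hand side; neither the kind of energy nor the medium changes: each number is an electronic reaction energy in the gas phase; two reaction energies within 1.0 kcal/mol of each other are too close to call; otherwise the more negative one is named as the lower; the same structures, those optimised at B3LYP-D3(BJ)/def2-SVP, are used at both levels. Taken at M06-2X/def2-TZVP, the reaction energy is -56.8 kcal/mol in the 4-(trifluoromethyl)phenyl member's case and -50.1 kcal/mol in the trimethylsilyl member's; the difference comes to 6.7 kcal/mol, and the lower value belongs to the 4-(trifluoromethyl)phenyl member. At ωB97M-V/def2-TZVP the 4-(trifluoromethyl)phenyl member shows a reaction energy of -59.7 kcal/mol, the trimethylsilyl member one of -53.1 kcal/mol; the two differ by 6.6 kcal/mol, with the 4-(trifluoromethyl)phenyl member the lower. The difference, the trimethylsilyl member's reaction energy less the 4-(trifluoromethyl)phenyl member's, is itself a reaction energy: that of a formal exchange, the trimethylsilyl member's reaction run forwards and the 4-(trifluoromethyl)phenyl member's run backwards. The 4-(trifluoromethyl)phenyl member's reaction energy shifts by -2.9 kcal/mol between M06-2X/def2-TZVP and ωB97M-V/def2-TZVP; the trimethylsilyl member's shifts by -3.0 kcal/mol; the difference reads +6.7 kcal/mol at M06-2X/def2-TZVP and +6.6 kcal/mol at ωB97M-V/def2-TZVP and so changes by 0.1 kcal/mol. The count for this class covers 263 pairs built from 257 reactions: signs aside, the median is 3.2 kcal/mol for a reaction energy's shift and 0.3 kcal/mol for a difference's change, and 0.6 kcal/mol bounds the change in eight pairs out of ten; ranking is possible at M06-2X/def2-TZVP for 212 pairs: at ωB97M-V/def2-TZVP the ranking comes out the same in 202, opposite in none, too close to call in 10; the pairs counted for the class include this pair. If a further pair from the class is to be judged, estimate the difference at ωB97M-V/def2-TZVP by the one at M06-2X/def2-TZVP; eight times out of ten the two lie within 0.6 kcal/mol; the ranking is kept in 202 of 212 ranked pairs; single reaction energies are shifted at least twice as much, 3.2 kcal/mol against 0.3 kcal/mol in the median; agreement between the two settings is counted; the accuracy of either level is a separate matter. For this pair the rule is off by 0.1 kcal/mol, a miss within the 0.6 kcal/mol that covers eight pairs in ten; at M06-2X/def2-TZVP as at ωB97M-V/def2-TZVP, the lower reaction energy belongs to the 4-(trifluoromethyl)phenyl member.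

How often such an estimate holds was counted on some computed cases of the class; for further cases it may hold less often.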